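`CC[C:8]#[N+:2][O-:9].C1CC1[C:6]#[CH:3]>>CC[c:8]1[n:2][o:9][c:6](C2CC2)[cH:3]1`

`CC[C:8]#[N+:2][O-:9].FC(F)(F)[C:6]#[CH:3]>>CC[c:8]1[n:2][o:9][c:6](C(F)(F)F)[cH:3]1`

Read from left to right, both reactions drawn here are of one class: each is a 1,3-dipolar cycloaddition of a nitrile oxide to an alkyne.

Both the cyclopropyl member and the trifluoromethyl member start from the same nitrile oxide, propanenitrile oxide: an ethyl group on C8, with C8 triple-bonded to N2 and N2 bonded to O9. N2 carries the formal plus charge and O9 the formal minus charge. The other partner in each case is a terminal alkyne, with a triple bond between C3 and C6 and a hydrogen on C3. Two bonds form in each reaction: C8-C3 joins the carbon end of the nitrile oxide to the hydrogen-bearing alkyne carbon, and O9-C6 joins its oxygen end to the substituted alkyne carbon. Nothing is drawn as breaking; C8-N2, N2-O9 and C3-C6 stay on as bonds of the new ring. The one thing changed is the group on C6. In the cyclopropyl member it is a three-membered carbon ring, attached through one of its carbons; in the trifluoromethyl member it is a carbon bearing three fluorines. Either way the group sits directly on a reacting atom, the one that takes on O9. The products are isoxazoles, rings of five atoms in the order C8, N2, O9, C6, C3, with the ethyl group on C8, a hydrogen on C3 and the varied group on C6.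

At 1.0 kcal/mol or less a gap counts as too close to call; the barriers are given in electronic energy, in the gas phase; both levels use one set of geometries, optimised at B3LYP-D3(BJ)/def2-SVP; both members' barriers are counted from the separated molecules.

The barriers at M06-2X/def2-TZVP are 17.7 kcal/mol for the cyclopropyl member and 15.1 kcal/mol for the trifluoromethyl member: the trifluoromethyl member has the lower barrier, by 2.6 kcal/mol.

The cyclopropyl member comes to a barrier of 14.9 kcal/mol at ωB97M-V/def2-TZVP, the trifluoromethyl member to one of 12.4 kcal/mol: the two lie 2.5 kcal/mol apart, and the trifluoromethyl member has the lower barrier.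

Going from M06-2X/def2-TZVP to ωB97M-V/def2-TZVP, the barrier of the cyclopropyl member moves by -2.8 kcal/mol, that of the trifluoromethyl member by -2.7 kcal/mol; the gap, the trifluoromethyl member's barrier less the cyclopropyl member's, goes from -2.6 kcal/mol to -2.5 kcal/mol: a move of 0.1 kcal/mol.

For the 343 pairs counted in this class, which 235 reactions make up, by size, the median move is 3.1 kcal/mol for a barrier and 0.2 kcal/mol for a gap, and eight gaps of ten move by 0.5 kcal/mol or less; taken over the 170 pairs whose gap is called at M06-2X/def2-TZVP: the same order at ωB97M-V/def2-TZVP in 153, the other order in none, too close to call in 17; this pair is one of those counted.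

Where a further pair of the class comes in, the estimate of the gap at ωB97M-V/def2-TZVP is the gap at M06-2X/def2-TZVP, to within 0.5 kcal/mol in eight cases of ten; against a gap's 0.2 kcal/mol, a barrier's own median move is 3.1 kcal/mol: twice as much or more; none of these numbers says how accurate either level is.

Here the gap moves by 0.1 kcal/mol, which is within the allowance of 0.5 kcal/mol; and the order stands: the lower barrier is the trifluoromethyl member's at M06-2X/def2-TZVP and at ωB97M-V/def2-TZVP.

How often such an estimate holds was counted on some computed cases of the class; for further cases it may hold less often.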